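Two bonds have to be made and none broken outright in `FC(F)(F)[C:2]([CH:5]=[CH2:7])=[O:8].CCO[CH:1]=[CH2:6]>>CCO[C@H:1]1[CH2:7][CH:5]=[C:2](C(F)(F)F)[O:8][CH2:6]1`: C7-C1 forms and O8-C6 forms. The other four changes are changes of order as drawn: C1-C6, C7-C5 and C2-O8 each drop to a single bond, and C5-C2 rises to a double bond.

The ketone `[CH2:7]=[CH:5][C:2](=[O:8])C(F)(F)F` brings four of the reacting atoms. Its carbonyl oxygen O8 is double-bonded to C2, C2 carries the trifluoromethyl group and is joined by a single bond to C5, and C5 is double-bonded to the methylene end C7. Read along the chain, O8, C2, C5 and C7 make two double bonds separated by one single bond, and the two ends of that chain, O8 and C7, are the atoms that take the new bonds. The ether `[CH2:6]=[CH:1]OCC` brings the other two atoms, joined by a double bond: C1 bears the ethoxy group through its oxygen, and C6 is a methylene end. The drawn connection pairs these atoms in one definite way: C7 goes to C1, the carbon with the ethoxy group, and O8 goes to C6, the methylene end.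

In the product `CCO[C@H:1]1[CH2:7][CH:5]=[C:2](C(F)(F)F)[O:8][CH2:6]1` a six-membered ring runs C1, C7, C5, C2, O8, C6 and back to C1, with five carbons and one oxygen. The one double bond of that ring is C5-C2, so the former ketone carbon C2 now carries the ring oxygen O8, the trifluoromethyl group and the double bond to C5. The ethoxy group stands outside the ring on C1, which is a stereocentre as drawn. All these changes belong to the same step, whose transition state has the reacting atoms in a ring of six atoms and is exo.

Each number in a solvent rests on single points at the gas-phase geometries, in electronic energy at B3LYP-D3(BJ)/def2-SVP, and is set against the gas phase; the barrier is counted from the complex of the two partners; up to 0.5 kcal/mol counts as about the same. How high is the saddle point that links C7 to C1 and O8 to C6? The calculation finds a barrier of 26.4 kcal/mol in the gas phase. The bonds to the ethoxy group on C1 and to the trifluoromethyl group on C2 stay as drawn. In acetonitrile the conductor-like model lowers the barrier by 0.4 kcal/mol and SMD lowers it by 0.8 kcal/mol: the first counts as about the same as in the gas phase. In toluene the conductor-like model lowers the barrier by 0.2 kcal/mol and SMD lowers it by 0.4 kcal/mol: both count as about the same as in the gas phase. Acetonitrile and toluene leave the barrier about where the other does, 0.2 kcal/mol apart, both in the conductor-like model. The charges are IAO charges. The labelled atoms are C1, C2, C5, C6, C7 and O8 as drawn, and the bonds that change at them are C7-C1 and O8-C6, which form, C1-C6, C7-C5 and C2-O8, which drop to single bonds, and C5-C2, which rises to a double bond. Signs aside, the labelled atoms bear 0.30 e less charge at the transition state than at the reactant end of the path. In every 100 steps computed alike whose labelled atoms bear over 0.10 e less charge, signs aside, at the transition state, acetonitrile in the conductor-like model lowers the barrier in 31, raises it in 32 and leaves it about the same in 37: this step belongs to the 37 with about the same barrier; in SMD acetonitrile lowers this step's barrier.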